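I have this step to work through: `CC(C)[S@:9](=[O:3])[S:7][CH2:2]c1ccccc1>>CC(C)[S:9][OH:3].c1ccc([CH:2]=[S:7])cc1`. The bond H2-O3 has to form. The bonds H2-C2 and S7-S9 have to break. I read the atoms off the drawing. H2 stands on C2, which also carries the phenyl ring. S7 links C2 to S9. O3 is bound to S9, and S9 also carries the isopropyl group. H2 has to pass from C2 to O3. In the drawing, C2-S7 rises to a double bond and S9-O3 drops to a single bond. One fragment leaves as the sulfenic acid `CC(C)SO`, the other as the thiocarbonyl compound `S=Cc1ccccc1`.

As drawn, from left to right, this step is a syn elimination of a thiosulfinate over five centres, giving a thiocarbonyl compound and a sulfenic acid.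

Now I fix the geometry. The saddle point and the minima on both sides were optimised at B3LYP-D3(BJ)/def2-SVP in the gas phase. At the saddle point the reacting atoms form a ring of five atoms. Every other level I use is a single point on those geometries. How high is the barrier? How far does the number differ when I change the level? What is the reaction energy at each level?

Unless something else is named, an energy here is an electronic energy at B3LYP-D3(BJ)/def2-SVP in the gas phase and a barrier is counted from the reactant at its lowest located minimum.

I take the shifts before the barriers, and I go through the names in order. In the calculation, with B3LYP-D3(BJ)/def2-SVP as the reference, B3LYP/6-31G(d)//B3LYP-D3(BJ)/def2-SVP gives a barrier, counted from the reactant at its lowest located minimum, that is 2.3 kcal/mol higher, in electronic energy in the gas phase. Next I take the dispersion term by itself. At B3LYP-D3(BJ)/def2-SVP, in electronic energy, the D3(BJ) dispersion term raises the barrier, counted from the reactant at its lowest located minimum, by 2.1 kcal/mol. I move on to the next name. With B3LYP-D3(BJ)/def2-SVP as the reference, PBE0-D3(BJ)/def2-SVP//B3LYP-D3(BJ)/def2-SVP moves the barrier, counted from the reactant at its lowest located minimum, by no more than 0.2 kcal/mol, in electronic energy in the gas phase: the two values count as about the same. The last name comes with two basis sets. I begin with the basis set already in use. With B3LYP-D3(BJ)/def2-SVP as the reference, ωB97X-D/def2-SVP//B3LYP-D3(BJ)/def2-SVP gives a barrier, counted from the reactant at its lowest located minimum, that is 3.4 kcal/mol higher, in electronic energy in the gas phase. Then I take the other one. With B3LYP-D3(BJ)/def2-SVP as the reference, ωB97X-D/6-311+G(d,p)//B3LYP-D3(BJ)/def2-SVP gives a barrier, counted from the reactant at its lowest located minimum, that is 6.5 kcal/mol higher, in electronic energy in the gas phase.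

Now the barriers themselves, in the same order. My reference is a barrier of 15.7 kcal/mol in electronic energy above the reactant at its lowest located minimum at B3LYP-D3(BJ)/def2-SVP in the gas phase. Next comes a barrier of 18.0 kcal/mol in electronic energy above the reactant at its lowest located minimum at B3LYP/6-31G(d)//B3LYP-D3(BJ)/def2-SVP in the gas phase. I put beside it a barrier of 13.6 kcal/mol in electronic energy above the reactant at its lowest located minimum at B3LYP/def2-SVP//B3LYP-D3(BJ)/def2-SVP in the gas phase. The list continues with a barrier of 15.5 kcal/mol in electronic energy above the reactant at its lowest located minimum at PBE0-D3(BJ)/def2-SVP//B3LYP-D3(BJ)/def2-SVP in the gas phase. Then I write down a barrier of 19.1 kcal/mol in electronic energy above the reactant at its lowest located minimum at ωB97X-D/def2-SVP//B3LYP-D3(BJ)/def2-SVP in the gas phase. Last stands a barrier of 22.2 kcal/mol in electronic energy above the reactant at its lowest located minimum at ωB97X-D/6-311+G(d,p)//B3LYP-D3(BJ)/def2-SVP in the gas phase.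

The two sides of the step remain, and I keep my order. I begin with a reaction energy that comes to 14.2 kcal/mol in electronic energy between the separate, relaxed molecules of the two sides at B3LYP-D3(BJ)/def2-SVP in the gas phase. Next I note a reaction energy that comes to 6.5 kcal/mol in electronic energy between the separate, relaxed molecules of the two sides at B3LYP/6-31G(d)//B3LYP-D3(BJ)/def2-SVP in the gas phase. Beside it goes a reaction energy that comes to 4.2 kcal/mol in electronic energy between the separate, relaxed molecules of the two sides at B3LYP/def2-SVP//B3LYP-D3(BJ)/def2-SVP in the gas phase. Then stands a reaction energy that comes to 17.1 kcal/mol in electronic energy between the separate, relaxed molecules of the two sides at PBE0-D3(BJ)/def2-SVP//B3LYP-D3(BJ)/def2-SVP in the gas phase. I add a reaction energy that comes to 12.1 kcal/mol in electronic energy between the separate, relaxed molecules of the two sides at ωB97X-D/def2-SVP//B3LYP-D3(BJ)/def2-SVP in the gas phase. The list closes with a reaction energy that comes to 11.5 kcal/mol in electronic energy between the separate, relaxed molecules of the two sides at ωB97X-D/6-311+G(d,p)//B3LYP-D3(BJ)/def2-SVP in the gas phase. Outside that comparison, ωB97M-V/def2-TZVP, which benchmarks usually find more accurate, gives this step a barrier of 26.1 kcal/mol and a reaction energy of +20.0 kcal/mol on the same geometries.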